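Which groups sit at the reacting atoms? Read them off the step as drawn: `C[c:11]1[n:9][cH:1][cH:10][n:7][n:2]1.CC(C)C[CH:6]=[CH2:3]>>CC(C)C[C@@H:6]1[C@H:10]2[CH:1]=[N:9][C@:11](C)([N:2]=[N:7]2)[CH2:3]1`. The step drawn here, read from left to right, is a Diels-Alder reaction of an azine with an alkene.

The azine is a six-membered ring of three nitrogens and three carbons. In that ring, C11 carries a methyl group and stands between N2 and N9, while C10 carries a hydrogen and stands between N7 and C1. What about the alkene? Its C3 is a methylene end, and its C6 carries one hydrogen and an isobutyl group.

Which bonds are new? C11-C3 forms and C10-C6 forms, and C11 and C10 stand across the ring from each other. Is any link between two atoms gone? None is, but C3-C6 drops to a single bond. In the azine ring, C11-N2, C11-N9, N7-C10 and C1-C10 each drop to a single bond, while N2-N7 and N9-C1 each rise to a double bond.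

The product is bicyclic. C10 and C11 are its bridgeheads, linked by three bridges of two atoms each: C1 and N9, N7 and N2, C6 and C3. The isobutyl group stands on C6, the neighbour of bridgehead C10, and the methyl group stands on bridgehead C11.

The geometries come from B3LYP-D3(BJ)/def2-SVP and stay the same at both levels; reaction energies are differences between the separate, relaxed molecules of the two sides; the energies are electronic, in the gas phase. This step's reaction energy is -4.7 kcal/mol at B3LYP/def2-SVP and -14.5 kcal/mol at B3LYP-D3(BJ)/def2-SVP; the shift is -9.8 kcal/mol. For this class (586 counted steps), the median shift is -10.4 kcal/mol and eight of ten fall between -12.3 kcal/mol and -8.6 kcal/mol; this step is among those counted and lies inside that span. With a further step of this class in hand, its reaction energy at B3LYP/def2-SVP less 10.4 kcal/mol stands for the one at B3LYP-D3(BJ)/def2-SVP, with a margin of 1.9 kcal/mol (how far the span above reaches from its median); such a margin covers the move from one level to the other and says nothing of the error left at the second. This step by the rule: -4.7 kcal/mol less 10.4 kcal/mol comes to -15.1 kcal/mol, where B3LYP-D3(BJ)/def2-SVP gives -14.5 kcal/mol, 0.6 kcal/mol away, inside the margin.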